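On the step `N#CC[N:7]=[N+:5]=[N-:9].Fc1c(F)c(F)c(C[C:8]#[CH:2])c(F)c1F>>N#CC[n:7]1[n:5][n:9][cH:2][c:8]1Cc1c(F)c(F)c(F)c(F)c1F` the forecaster reasoned that the substituents would be only mildly activating. The step drawn here, read from left to right, is a 1,3-dipolar cycloaddition of an azide to an alkyne. Partner A is `N#CC[N:7]=[N+:5]=[N-:9]`, which bears N5, N7 and N9, and partner B is `[CH:2]#[C:8]Cc1c(F)c(F)c(F)c(F)c1F`, which bears C2 and C8. In partner A the three nitrogens run in a chain, with N5 in the middle bearing the formal positive charge and N9 at the end bearing the formal negative charge. N7 is the substituted end of that chain, and the cyano group stands one carbon away from it. In partner B, C2 and C8 share the triple bond, C2 carries a hydrogen, and a methylene links C8 to the pentafluorophenyl ring. Two new bonds form, N7-C8 and N9-C2. The product carries a five-membered ring, and its two substituents stand on neighbouring ring atoms.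

The forecaster argued that neither group was conjugated directly with the reacting atoms. It expected the cyano group to lower the frontier orbital energies of the azide slightly, and it expected the fluorinated ring to withdraw from the alkyne through the methylene. The forecaster expected N7-C8 between the two substituted ends to be longer at the transition state than N9-C2. It reasoned that the hydrogen on C2 would offer slight resistance, and that C2 would be the more electrophilic end of the alkyne toward N9. The electronic effect on the barrier should be slight, so the barrier should stay close to that of an uncatalysed addition of an azide to an alkyne. Placing the substituted nitrogen next to the substituted carbon should push the barrier up a little. The forecaster pictured the alkyne as only partly bent at the saddle point. The forecaster concluded that the transition state would be central.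

The calculation supplies the saddle point, with a single imaginary frequency of 412i cm-1, and along the path the bonds change in one stage. For the energies that come next, unless something else is named, barriers are counted from the separated molecules and given in electronic energy, in the gas phase, at ωB97M-V/def2-TZVP//B3LYP-D3(BJ)/def2-SVP. Across the whole step the calculation has a reaction energy that comes to -76.0 kcal/mol in electronic energy between the separate, relaxed molecules of the two sides at ωB97M-V/def2-TZVP//B3LYP-D3(BJ)/def2-SVP in the gas phase. How high is the climb on the way to the product? Keeping the structures of the saddle point and of the minima on both sides as B3LYP-D3(BJ)/def2-SVP gave them, the barrier in electronic energy above the separated molecules in the gas phase is 8.1 kcal/mol at B3LYP-D3(BJ)/def2-SVP, 6.7 kcal/mol at B3LYP-D3(BJ)/6-31G(d), 12.9 kcal/mol at M06-2X/6-31G(d), 13.7 kcal/mol at PBE0-D3(BJ)/def2-TZVP and 15.8 kcal/mol at ωB97M-V/def2-TZVP. The blind forecast of 25.5 kcal/mol for the barrier in electronic energy above the separated molecules at ωB97M-V/def2-TZVP//B3LYP-D3(BJ)/def2-SVP in the gas phase came out 9.7 kcal/mol too high.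

Attention now turns to the two new bonds at the saddle point, starting with the one between the substituted ends. The optimised structure has an N7-C8 distance of 2.29 Å at the transition state. The forecast of 2.30 Å for N7-C8 came out 0.01 Å too long, which counts as a hit. At the unsubstituted ends the structure shows an N9-C2 distance of 2.08 Å. The forecast of 2.15 Å for N9-C2 came out 0.07 Å too long, which counts as a hit. The ring then closes with an N7-C8 distance of 1.37 Å at the product end of the path and an N9-C2 distance of 1.36 Å.

What does it cost the two partners to reach the geometry of the saddle point? The electronic distortion energy of partner A at B3LYP-D3(BJ)/def2-SVP in the gas phase, 18.8 kcal/mol, is larger than that of partner B, 8.9 kcal/mol. Set against that cost is an electronic interaction energy of -19.6 kcal/mol between the two distorted partners at the transition state at B3LYP-D3(BJ)/def2-SVP in the gas phase. The frontier orbitals of the separate partners offer another view of the pair. Partner A has the HOMO of partner A at -7.9 eV at B3LYP-D3(BJ)/def2-SVP and the LUMO of partner A at -1.6 eV at B3LYP-D3(BJ)/def2-SVP. Partner B has the HOMO of partner B at -7.3 eV at B3LYP-D3(BJ)/def2-SVP and the LUMO of partner B at -1.1 eV at B3LYP-D3(BJ)/def2-SVP. Between the two, the gap from the HOMO of partner B to the LUMO of partner A at B3LYP-D3(BJ)/def2-SVP, 5.7 eV, is smaller than the gap from the HOMO of partner A to the LUMO of partner B at B3LYP-D3(BJ)/def2-SVP, 6.8 eV.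

For the electron distribution and the bonding, the bond orders are of Wiberg's kind, in the IAO basis and the charges are IAO charges, at B3LYP-D3(BJ)/def2-SVP. Charge passes between the partners on the way to the saddle point: partner A has taken up 0.08 e of charge at the transition state, and partner B has given up 0.08 e of charge at the transition state. Atom by atom, the azide end shows a charge of -0.29 e on N7 at the reactant end of the path and a charge of -0.24 e on N7 at the transition state. The substituted alkyne carbon shows a charge of -0.03 e on C8 at the reactant end of the path and a charge of 0.01 e on C8 at the transition state.

How far have the bonds come at this point? The two new bonds show N7-C8 with a bond order of 0.24 and N9-C2 with a bond order of 0.34. The bonds present in the reactants show N5-N9 with a bond order of 2.11 and C8-C2 with a bond order of 2.53. Measured along the way to the product, N7-C8 has covered 19% of the way to its product bond order, and N9-C2 has covered 25% of the way to its product bond order. The motion across the saddle point gives another view: of the stretching of the two forming bonds in the imaginary mode, N7-C8 makes up 32%, and of the stretching of the two forming bonds in the imaginary mode, N9-C2 makes up 68%. For the pair of new bonds, the two forming bonds have made 22% of their change in bond order on average at the transition state, and the structure has a synchronicity of 0.86 at the transition state. The blind forecast that the transition state would be central does not hold: the transition state is early.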